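`CC(C)(C)CC[S@@H+:7][Si-:5](C)C>>CC(C)(C)CC[S:7][SiH:5](C)C`

`C[Si-:5](C)[S@@H+:7]CCc1cc(F)cc(F)c1>>C[SiH:5](C)[S:7]CCc1cc(F)cc(F)c1`

Read from left to right, both reactions drawn here are of one class: each is a shift of a hydrogen from sulfur to silicon in the Lewis adduct of a silylene with a single thiol molecule, the second half of the insertion into the S-H bond, computed in the gas phase.

Same core in both: a silicon, Si5, with two methyl groups, bonded to the sulfur S7 of the thiol, which still holds its hydrogen H7. Si5 is drawn with a negative formal charge and S7 with a positive one. The event is identical in the tert-butyl member and the 3,5-difluorophenyl member: H7 shifts from S7 to Si5, so S7-H7 breaks and Si5-H7 forms. Si5-S7 is drawn as a single bond on both sides. S7 also carries a chain of two methylene carbons, common to both members.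

The one change is the group at the far end of that chain. In the tert-butyl member it is a quaternary carbon with three methyl groups. In the 3,5-difluorophenyl member it is a phenyl ring with fluorine at positions three and five, counted from the ring carbon that holds the chain. This group is on none of the reacting atoms and on no neighbour of them: two methylene carbons separate it from S7. Each product is an uncharged silyl sulfide: Si5 holds two methyl groups, the former H7 and S7, and S7 holds Si5 and the chain.

A barrier means, for both members, the height above the reactant at its lowest located minimum; gaps of 1.0 kcal/mol or less are left uncalled; the kind of energy and the level stay the same throughout: electronic energy, at B3LYP-D3(BJ)/def2-SVP; the geometries come from the gas phase for both media.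

In the gas phase the barrier is 10.8 kcal/mol for the tert-butyl member and 8.4 kcal/mol for the 3,5-difluorophenyl member: the two lie 2.4 kcal/mol apart, and the 3,5-difluorophenyl member has the lower barrier.

The tert-butyl member comes to a barrier of 12.6 kcal/mol in a conductor-like polarizable continuum model of toluene, the 3,5-difluorophenyl member to one of 10.0 kcal/mol: the two lie 2.6 kcal/mol apart, and the 3,5-difluorophenyl member has the lower barrier.

From the gas phase to the conductor-like model of toluene the tert-butyl member's barrier moves by +1.8 kcal/mol and the 3,5-difluorophenyl member's by +1.6 kcal/mol: the gap (the 3,5-difluorophenyl member's barrier less the tert-butyl member's) goes from -2.4 kcal/mol to -2.6 kcal/mol and so moves by 0.2 kcal/mol.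

For the 123 pairs counted in this class, which 117 reactions make up, a barrier's move has a median size of 2.1 kcal/mol, a gap's move one of 0.2 kcal/mol, and eight of ten gaps move by no more than 0.4 kcal/mol; the order that is called in the gas phase, in 50 pairs, stands in the conductor-like model of toluene in 43, is turned round in none and is too close to call in 7; this pair is among those counted.

When a further pair of the class is taken up, the gap in the conductor-like model of toluene is usually found within 0.4 kcal/mol of the gap in the gas phase; the barriers themselves move at least twice as far: 2.1 kcal/mol in the median against 0.2 kcal/mol; none of these numbers says how accurate the continuum model is.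

For this pair the gap's move is 0.2 kcal/mol: within the 0.4 kcal/mol that covers eight cases of ten; the 3,5-difluorophenyl member has the lower barrier in the gas phase and in the conductor-like model of toluene alike: the order holds.

How often such an estimate holds was counted on some computed cases of the class; for further cases it may hold less often.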